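Look first at the groups on the ether `C/[CH:1]=[CH:8]/[CH2:6][O:4]/[CH:2]=[CH:9]\Oc1ccccc1`: a methyl group sits on C1 and a phenoxy group sits on C9. O4 is bonded to C2 and to the methylene carbon C6. Drawn in full, the step is `C/[CH:1]=[CH:8]/[CH2:6][O:4]/[CH:2]=[CH:9]\Oc1ccccc1>>C[C@H:1]([CH:8]=[CH2:6])[C@H:9](Oc1ccccc1)[CH:2]=[O:4]`. The C9-C1 bond forms and the O4-C6 bond breaks. C2-O4 rises to a double bond, the aldehyde of the product. C6-C8 rises to a double bond as well, the vinyl group of the product. C9-C2 drops to a single bond, and C8-C1 drops to a single bond. The step drawn here, read from left to right, is a Claisen-type [3,3]-sigmatropic rearrangement of an allyl vinyl or allyl aryl ether, sulfide or amine. At the transition state the reacting atoms form a ring of six atoms, and the ring has the shape of a boat.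

The forecaster reasoned from the parent reaction by way of a chair. It thought the phenoxy oxygen on C9 would raise the electron density at the bond-forming end (probably a mistake, as that oxygen donates to the far alkene carbon, C2) and lower the barrier somewhat. The methyl group on C1 was thought to have little electronic effect. The forecaster reasoned that the boat should cost extra against the chair because its two ends would be eclipsed and its overlap poorer. The forecaster expected a clear release of energy from trading a carbon-oxygen sigma bond and a carbon-carbon pi bond for a carbon-carbon sigma bond and a strong carbonyl pi bond. It judged that the phenoxy group would change this little.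

Now for the climb itself. Energies are given in electronic energy at ωB97M-V/def2-TZVP//B3LYP-D3(BJ)/def2-SVP in the gas phase and a barrier is counted from the reactant at its lowest located minimum, unless something else is named. For this boat saddle point the calculation finds a 35.4 kcal/mol barrier at ωB97M-V/def2-TZVP//B3LYP-D3(BJ)/def2-SVP in the gas phase, in electronic energy, above the reactant at its lowest located minimum. The blind forecast of 32.0 kcal/mol for the barrier in electronic energy above the reactant at its lowest located minimum at ωB97M-V/def2-TZVP//B3LYP-D3(BJ)/def2-SVP in the gas phase was 3.4 kcal/mol too low.

As for the method of scoring, one set of structures, the saddle point and the minima on both sides as optimised at B3LYP-D3(BJ)/def2-SVP, gives a barrier in electronic energy above the reactant at its lowest located minimum in the gas phase of 27.7 kcal/mol at B3LYP-D3(BJ)/def2-SVP, 31.5 kcal/mol at B3LYP/6-31G(d), 36.6 kcal/mol at M06-2X/def2-TZVP and 35.4 kcal/mol at ωB97M-V/def2-TZVP. Taken one at a time, going from B3LYP-D3(BJ)/def2-SVP to B3LYP/6-31G(d)//B3LYP-D3(BJ)/def2-SVP, in electronic energy in the gas phase, raises the barrier, counted from the reactant at its lowest located minimum, by 3.8 kcal/mol. The other hybrid method tells its own story in the same form: going from B3LYP-D3(BJ)/def2-SVP to M06-2X/def2-TZVP//B3LYP-D3(BJ)/def2-SVP, in electronic energy in the gas phase, raises the barrier, counted from the reactant at its lowest located minimum, by 8.9 kcal/mol.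

A continuum solvent comes last. With the first model of acetonitrile, going from the gas phase to a conductor-like polarizable continuum model of acetonitrile at B3LYP-D3(BJ)/def2-SVP, in electronic energy, lowers the barrier, counted from the reactant at its lowest located minimum, by 1.9 kcal/mol. The second model of that solvent gives its own figure: going from the gas phase to the SMD (solvation model based on density) continuum model of acetonitrile at B3LYP-D3(BJ)/def2-SVP, in electronic energy, lowers the barrier, counted from the reactant at its lowest located minimum, by 1.4 kcal/mol. For toluene, going from the gas phase to the SMD (solvation model based on density) continuum model of toluene at B3LYP-D3(BJ)/def2-SVP, in electronic energy, moves the barrier, counted from the reactant at its lowest located minimum, by 0.6 kcal/mol: the two values count as about the same.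

Where does the step lead? It ends with a -18.5 kcal/mol reaction energy at ωB97M-V/def2-TZVP//B3LYP-D3(BJ)/def2-SVP in the gas phase, in electronic energy, between the reactant and the product, each at its lowest located minimum. The blind forecast of -18.0 kcal/mol for the reaction energy in electronic energy between the reactant and the product, each at its lowest located minimum at ωB97M-V/def2-TZVP//B3LYP-D3(BJ)/def2-SVP in the gas phase was 0.5 kcal/mol too high, which counts as a hit. The path itself shows a -12.3 kcal/mol reaction energy at ωB97M-V/def2-TZVP//B3LYP-D3(BJ)/def2-SVP in the gas phase, in electronic energy, between the minima at the two ends of the path. The geometry's own method gives a -10.2 kcal/mol reaction energy at B3LYP-D3(BJ)/def2-SVP in the gas phase, in electronic energy, between the minima at the two ends of the path.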